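`[CH-:8]=[NH2+:9].[H]/N=C(\N)[N:10](C)[C:2](=O)O>>[H]/N=C(\N)[N:10](C)[CH:8]([C:2](=O)O)[NH2:9]` is the first reaction and `[H]/[N:12]=[CH:11]/C.N=[C:3]=[CH:4][CH3:13]>>[H]/N=[C:3](/[CH:4]=[CH2:13])[CH:11](C)[NH2:12]` is the second reaction. Both put in two small nitrogen compounds and take out one molecule. Both make a new bond to a carbon that ends up bearing an amino group.

Start with what goes into the first reaction. One partner is `[CH-:8]=[NH2+:9]`, a fragment of two heavy atoms. C8 carries one hydrogen and a formal negative charge, N9 carries two hydrogens and a formal positive charge, and a double bond joins them. The other partner is `[H]/N=C(\N)[N:10](C)[C:2](=O)O`. Its centre is N10, a nitrogen with three carbon neighbours. These are a methyl group, the carboxyl carbon C2 with its carbonyl oxygen and hydroxyl group, and a carbon that also holds an amino group and a double bond to an imine nitrogen bearing one hydrogen. Counted off the drawing, three bonds to hydrogen sit in the charged fragment. Seven sit in its partner: one on the imine nitrogen, two on the amino group, three on the methyl group and one on the hydroxyl group. The two partners have ten bonds to hydrogen between them.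

Now the changes. N10-C2 breaks. C8-C2 forms and C8-N10 forms. The charged carbon now stands between the nitrogen and the carboxyl carbon that were bonded to each other in the starting material. C8-N9 drops to a single bond, and both formal charges are gone in `[H]/N=C(\N)[N:10](C)[CH:8]([C:2](=O)O)[NH2:9]`. In the product C8 has four different neighbours: its hydrogen, the amino nitrogen N9, the carboxyl carbon C2, and N10. N10 keeps its methyl group and the carbon with the amino and imine groups. Each of the ten hydrogens is bonded to the same atom at the end as at the start. At the saddle point three of the four named atoms form a ring, and a bond that changes lies outside it.

The level is ωB97M-V/def2-TZVP on geometries from B3LYP-D3(BJ)/def2-SVP in the gas phase throughout; each barrier is counted from the separated molecules. Zero-point and thermal terms come from a frequency calculation at B3LYP-D3(BJ)/def2-SVP, at 298.15 K. For the first reaction, in kcal/mol: 34.6 in electronic energy, 35.3 with zero-point energy, 34.5 as an enthalpy, 47.7 as a free energy (harmonic, 1 atm), 45.7 as a free energy (low modes after Grimme, 1 M).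

The second reaction begins with `[H]/[N:12]=[CH:11]/C` and `N=[C:3]=[CH:4][CH3:13]`. The former is an imine: N12 bears one hydrogen and is double-bonded to C11, which bears one hydrogen and a methyl group. The latter is a chain with two double bonds meeting at one carbon. A nitrogen with one hydrogen is double-bonded to C3, C3 is double-bonded to C4, and C4 bears one hydrogen and the methyl carbon C13. H13 is one of the three hydrogens on C13. Each partner has five bonds to hydrogen, ten again.

C11-C3 forms and ties the two carbon skeletons to each other. C13-H13 breaks and N12-H13 forms: the hydrogen goes from the methyl carbon to the imine nitrogen. Three further bonds are redrawn. C11-N12 drops to a single bond. C3-C4 drops to a single bond. C4-C13 rises to a double bond. At the saddle point the reacting atoms form a ring of six atoms: C3, C4, C13, H13, N12 and C11. The product `[H]/N=[C:3](/[CH:4]=[CH2:13])[CH:11](C)[NH2:12]` has two groups that are new. One is an amino group on C11, made of N12 with its old hydrogen and the former H13. The other is a vinyl group, C4 and C13, on C3. The double bond from C3 to its own nitrogen is drawn the same on both sides.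

From electronic energy to free energy, the second reaction's barrier in kcal/mol reads 39.4 (electronic energy), 38.6 (zero-point energy added), 37.6 (enthalpy), 51.0 (free energy, harmonic, 1 atm), 49.3 (free energy, low modes after Grimme, 1 M). From 1 atm to 1 M both free-energy barriers fall by 1.9 kcal/mol at 298.15 K (RT ln 24.46): in each reaction two molecules become one saddle point. What is left of the last step once the standard state is set aside, -0.1 in the first reaction and +0.2 kcal/mol in the second, is the low modes' treatment after Grimme.

Setting the two drawings next to each other, one or more of the bonds that form or break in the second reaction end at a hydrogen atom, in the first reaction none does; both start from two molecules and end as one. The drawings show further points of likeness. In each, a carbon-nitrogen double bond of one partner is drawn single in the product, and its nitrogen ends as an amino group. The drawings also part in several ways. The first reaction starts from a partner with formal charges, breaks a bond between nitrogen and carbon, and has oxygen in it. The second reaction starts from two uncharged partners, breaks a bond between carbon and hydrogen, and has nitrogen as its one heteroatom.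

For the carbon insertion and the hydrogen transfer with carbon-carbon coupling, the second reaction's barrier is the higher in both: by 4.8 kcal/mol in electronic energy and by 3.6 kcal/mol in free energy (low modes after Grimme, 1 M), a gap narrower by 1.2 kcal/mol. With every hydrogen keeping its partner in one drawing and one hydrogen changing partner in the other, adding zero-point energy moves the second reaction's barrier by -0.8 and the first reaction's by +0.7 kcal/mol: the second reaction's step is the lower by 1.5 kcal/mol. Among the bonds to hydrogen counted off the drawings, above 2,500 cm-1 the first reaction has ten modes in the two separate molecules and ten at the saddle point, the second ten and nine; in both the first count equals the number of bonds to hydrogen atoms. Across the insertion at nitrogen and the transfer of a methyl hydrogen, of the two zero-point steps the modes above 2,500 cm-1 give +0.8 in the first reaction and -4.1 kcal/mol in the second, 4.9 kcal/mol apart, the lower in the second reaction; all other modes together give -0.1 in the first and +3.3 kcal/mol in the second. Looking at a hydrogen transfer beside a heavy-atom insertion, as in 72 of 100 pairs of this kind, the reaction with a hydrogen among the atoms whose bonds form or break has the lower zero-point step. The modes above 2,500 cm-1 are the stretches of the bonds to hydrogen; in the second reaction the one such bond that breaks has no stretch of that kind at the saddle point: it has become the motion over the barrier, which carries no zero-point energy: so the second reaction's barrier with zero-point energy falls. For the insertion of the charged carbon, among the 528 reactions from two molecules with no hydrogen among the atoms whose bonds form or break the zero-point step has a median of +1.4 and its first and last tenth at +0.3 and +2.2 kcal/mol: the first reaction's, +0.7 kcal/mol, lies between these two tenths. Turning to the methyl hydrogen that ends on the imine nitrogen, among the 138 reactions from two molecules, where a hydrogen goes from carbon to nitrogen, the zero-point step has a median of -0.6 and its first and last tenth at -1.5 and +0.2 kcal/mol: the second reaction's, -0.8 kcal/mol, lies between these two tenths.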